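The structure `c1(C(F)(F)F)c[c:7]([c:3]([c:5](c1)[Cl:1])-[n:6]1[n:2]nc(C)[c:4]1[CH2:8]CC)Cl`, compound P, begins at the free end of a propyl chain, whose third carbon, bearing H8, is bonded to C4 of a five-membered ring made of two carbons and three adjacent nitrogens. The other ring carbon carries a methyl group, and the walk round the ring ends at N6, which is bonded to C3 of a six-membered benzene ring with two chlorines and, opposite C3, a trifluoromethyl group. The structure `c1cc(cc(/C=C/c2ccc(cc2Cl)O[CH2:16][c:12]2c(o[n:17][c:15]2-[c:13]2[c:14]([Cl:9])ccc[c:11]2[Cl:10])-c2ccccc2)c1)C(=O)O`, compound Q, begins at a carboxylic acid on a benzene ring, passes along an alkene link to a second benzene ring with one chlorine, and leaves that ring through an ether oxygen. That oxygen is bonded to a carbon bearing H16, which is bonded to C12 of a five-membered ring of three carbons, one oxygen and N17; the third ring carbon holds a phenyl group, and C15 is bonded to C13 of a benzene ring with two chlorines. The step, each time, is the passage of two linked aromatic rings through a common plane. Both moving bonds leave a five-membered ring and end at a six-membered ring carrying chlorines; the bond of compound P starts at a ring nitrogen and that of compound Q at a ring carbon. Both geometries and energies were taken from the neural network potential OrbMol v2. In compound P, H8 sits on the chain and Cl1 on C5. Next to the axis of compound P, C4 bears a methylene carbon, N2 is bare, C7 bears a chlorine and C5 bears a chlorine. In the flat form of compound P C4 lines up with C5, and N2 with C7. At the transition state the twist about N6-C3 of compound P comes to 4°; it is about 80° before the turn and about 80° after the turn. At the transition state, where C4 of compound P meets C5, H8···Cl1 is down to 2.40 Å. The zero is the first minimum, in gas-phase electronic energy. The turn requires a barrier of 30.4 kcal/mol for compound P. One starting conformer of each molecule was followed. The end minus the start of compound P is 0.1 kcal/mol, too little to call one the lower. The potential aims to copy ωB97M-V with def2-TZVPD. In compound Q, Cl9 sits on C14 and Cl10 on C11. Of the four atoms beside the axis of compound Q, C11 bears a chlorine, C14 bears a chlorine, C12 bears a methylene carbon and N17 is bare. In the flat form of compound Q C12 lines up with C14, and N17 with C11. The angle between the two ring planes of compound Q reads 7° at the saddle point, against about 80° before the turn and about 80° after the turn. C15-C13 of compound Q is 1.48 Å before the turn, 1.51 Å at the transition state and 1.48 Å after the turn. Where C12 of compound Q passes C14, H16···Cl9 closes to 2.48 Å at the saddle point. Where N17 of compound Q passes C11, N17···Cl10 closes to 2.71 Å at the transition state. Crossing the top of this turn demands a barrier of 23.2 kcal/mol for compound Q. Each molecule has one computed transition state here, and more may exist. The end minus the start of compound Q is 0.1 kcal/mol, too little to call one the lower. From compound Q to compound P the barrier goes up by 7.2 kcal/mol. Compound P carries a trifluoromethyl group and three ring nitrogens, whereas compound Q carries a phenyl group and a ring oxygen. These are different molecules, so a gap in barrier need not come from the axis alone.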